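`O=[CH:1][O:7][CH:8]=O`

The ring of four atoms at the saddle point of this step is C1, H8, C8 and O7, and it belongs to the reaction `O=[CH:1][O:7][CH:8]=O>>O=[C:8]=[O:7].O=[CH2:1]`. The class of this step gathers steps that start from one molecule, drawn from two public data sets and recomputed at one level, in each of which, as here, a carbon-hydrogen bond forms, a carbon-hydrogen bond breaks, a carbon-oxygen bond breaks and a carbon-oxygen single bond becomes a double bond. In the steps of one class the same bonds change and the same ones share an atom; the members have at most 9 non-hydrogen atoms. The reactant, `O=[CH:1][O:7][CH:8]=O`, is formic anhydride: two formyl groups joined through the bridging oxygen O7, with five non-hydrogen atoms and two hydrogens. It is neutral, as are both products. C1 carries a double-bonded oxygen, a hydrogen of its own and O7. C8 carries a double-bonded oxygen, O7 and H8, so both carbons are drawn alike, and the labels alone tell the two formyl groups apart. In the step, the C8-H8 bond breaks and the C1-H8 bond forms, which hands H8 from one formyl carbon to the other. The C1-O7 bond breaks as well, and that cuts the one molecule into two. The C8-O7 bond rises to a double bond. The new molecules are carbon dioxide, `O=[C:8]=[O:7]`, where C8 now bears two double-bonded oxygens and no hydrogen, and formaldehyde, `[CH2:1]=O`, where C1 now bears two hydrogens beside its double-bonded oxygen. In this class one molecule passes through the saddle point; its barriers here are measured from the minimum at the reactant end of the path, at B3LYP-D3(BJ)/def2-SVP, gas phase, on that level's own geometries and harmonic frequencies. No vibration is ever at rest; what all of them keep at absolute zero is the zero-point energy, and its change enters the barrier. In electronic energy the barrier is 53.4 kcal/mol, with zero-point energy 50.3 kcal/mol: this step's correction comes to -3.1 kcal/mol. 63 steps of the class are counted: their median correction is -4.3 kcal/mol, and four of five run from -5.5 kcal/mol to -3.4 kcal/mol; this step's correction lies over that range. An estimate for a further step of the class: its electronic barrier with 4.3 kcal/mol taken off, give or take 1.2 kcal/mol; at least four counted steps in five bear that out. Here: 53.4 kcal/mol less 4.3 kcal/mol leaves 49.1 kcal/mol, against 50.3 kcal/mol computed: 1.2 kcal/mol apart, inside the margin; the margin is the longer of that range's two sides from the median, so a step beyond the end nearer the median can still lie inside it.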